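Which bonds change in `CC(C)[C:5]#[N+:3][O-:7].CO/[CH:4]=[CH:6]/C>>CO[C@H:4]1[C:5](C(C)C)=[N:3][O:7][C@@H:6]1C`, and how high is the barrier of that step?

Take the bonds to be made. C5-C4 forms and O7-C6 forms, and those are the two new bonds of the product. No bond breaks outright. C5-N3 drops to a double bond, from the triple bond drawn on the left, and C4-C6 drops to a single bond, from the double bond of the alkene. N3-O7 is drawn single on both sides.

Now read each partner. The nitrile oxide is a chain of three atoms: C5, N3 and O7. C5 carries the isopropyl group and is triply bonded to N3, N3 bears a positive formal charge and O7 bears a negative one. The alkene offers two carbons. C4 carries the methoxy group and one hydrogen, and C6 carries the methyl group and one hydrogen. So the two ends of the chain meet the two ends of the double bond: C5 joins the carbon with the methoxy group, and O7 joins the carbon with the methyl group.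

The product has neither formal charge left. Its ring holds five atoms, which run C4, C5, N3, O7, C6 and back to C4. C5 keeps the isopropyl group and stands in the carbon-nitrogen double bond, and C4 and C6 are drawn as stereocentres. C5-C4 and O7-C6 form in the same step. At the saddle point the reacting atoms form a ring of five atoms.

No structure was relaxed in a solvent: each number there rests on single points at the gas-phase geometries and is set against the gas phase; energies are electronic, at B3LYP-D3(BJ)/def2-SVP, the barrier counted from the complex of the two partners; 0.5 kcal/mol or less counts as about the same.

For this step the calculation gives a barrier of 19.7 kcal/mol in the gas phase.

In acetonitrile the conductor-like model raises the barrier by 0.3 kcal/mol and SMD raises it by 0.3 kcal/mol: both count as about the same as in the gas phase.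

The isopropyl group on C5 and the methoxy group on C4 stand on neighbouring ring atoms of the product as drawn.

In toluene the conductor-like model raises the barrier by 0.1 kcal/mol and SMD raises it by 0.5 kcal/mol: both count as about the same as in the gas phase.

Between the two solvents in the conductor-like model the barrier differs by 0.2 kcal/mol, which counts as about the same.

The charges are IAO charges.

The labelled atoms are C5, N3 and O7 of the nitrile oxide and C4 and C6 of the alkene, and at them C5-C4 and O7-C6 form, C5-N3 drops to a double bond and C4-C6 drops to a single bond.

At the transition state the labelled atoms bear 0.26 e less charge, signs aside, than at the reactant end of the path.

In every 100 steps computed alike whose labelled atoms bear over 0.10 e less charge, signs aside, at the transition state, acetonitrile in the conductor-like model lowers the barrier in 31, raises it in 34 and leaves it about the same in 35: this step belongs to the 35 with about the same barrier; in SMD acetonitrile leaves this step's barrier about the same.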